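How high is the barrier of this step, and how can one saddle point carry several numbers?

Let us begin with what is drawn: `Cl[c:8]1o[cH:2][cH:9][cH:3]1.Fc1cccc([CH:7]=[O:5])c1>>Fc1cccc([C@@H:7]2[C@@H:2]3O[C@@:8](Cl)([CH:3]=[CH:9]3)[O:5]2)c1`. In the furan, C8 carries the chlorine and stands next to the ring oxygen. C2 stands on the other side of that oxygen and carries a hydrogen. In the aldehyde, C7 carries the fluorophenyl ring and a hydrogen, and it is double-bonded to O5. Two bonds form, C2-C7 and C8-O5. C7-O5 drops to a single bond, and so do C2-C9 and C3-C8, while C9-C3 rises to a double bond. The atoms C2, C9, C3, C8, O5 and C7 thus close into a six-membered ring in the product.

The step drawn here, read from left to right, is a hetero-Diels-Alder reaction of a diene with a heterodienophile.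

The forecaster reasoned that the carbonyl group would be a poor dienophile because its pi bond was strong. It thought that the chlorine on C8 would weaken the furan as a nucleophile. It judged that the fluorine would help only a little. The forecaster argued that the furan would also have to give up its ring stabilization. For the reaction energy, the forecaster reasoned that two sigma bonds would replace two pi bonds. It expected the losses in the furan and in the conjugation of the aldehyde with its aryl ring to offset that gain. The forecaster concluded that these effects would nearly cancel and leave the step slightly downhill.

Now we need a convention: energies are given in electronic energy at ωB97M-V/def2-TZVP//B3LYP-D3(BJ)/def2-SVP in the gas phase and a barrier is counted from the separated molecules, unless something else is named. The calculation finds a barrier that comes to 24.1 kcal/mol above the separated molecules, in electronic energy at ωB97M-V/def2-TZVP//B3LYP-D3(BJ)/def2-SVP in the gas phase. For this climb, the blind forecast of 29.0 kcal/mol for the barrier in electronic energy above the separated molecules at ωB97M-V/def2-TZVP//B3LYP-D3(BJ)/def2-SVP in the gas phase came out 4.9 kcal/mol too high.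

Next, ask where the count begins. The separated molecules are one zero, and the complex of the two partners is another. Counted from that complex, the saddle point stands at a barrier that comes to 28.1 kcal/mol above the complex of the two partners, in electronic energy at ωB97M-V/def2-TZVP//B3LYP-D3(BJ)/def2-SVP in the gas phase. Counted from the complex of the two partners the barrier in electronic energy at B3LYP-D3(BJ)/def2-SVP in the gas phase is 6.0 kcal/mol higher than counted from the separated molecules. One caution: in a basis of this size each partner borrows the other's basis functions once the two are close, which lowers the complex and the transition state by a few kcal/mol against the separated molecules (basis-set superposition).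

Now keep the structures and change the method. Level after level on the same structures (the saddle point and the minima on both sides, from B3LYP-D3(BJ)/def2-SVP), the barrier in electronic energy above the separated molecules in the gas phase reads 23.6 kcal/mol at B3LYP-D3(BJ)/def2-SVP, 23.8 kcal/mol at M06-2X/6-311+G(d,p), 25.8 kcal/mol at M06-2X/def2-TZVP and 24.1 kcal/mol at ωB97M-V/def2-TZVP. Take the two shifts in turn. With B3LYP-D3(BJ)/def2-SVP as the reference, M06-2X/6-311+G(d,p)//B3LYP-D3(BJ)/def2-SVP moves the barrier, counted from the separated molecules, by no more than 0.2 kcal/mol, in electronic energy in the gas phase: the two values count as about the same. With B3LYP-D3(BJ)/def2-SVP as the reference, M06-2X/def2-TZVP//B3LYP-D3(BJ)/def2-SVP gives a barrier, counted from the separated molecules, that is 2.2 kcal/mol higher, in electronic energy in the gas phase.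

That leaves the question of where the step leads. The path ends with a 5.2 kcal/mol reaction energy between the minima at the two ends of the path, in electronic energy at ωB97M-V/def2-TZVP//B3LYP-D3(BJ)/def2-SVP in the gas phase. The calculation also has a 13.1 kcal/mol reaction energy between the minima at the two ends of the path, in electronic energy at B3LYP-D3(BJ)/def2-SVP in the gas phase. The two sides show a 1.2 kcal/mol reaction energy between the separate, relaxed molecules of the two sides, in electronic energy at ωB97M-V/def2-TZVP//B3LYP-D3(BJ)/def2-SVP in the gas phase. The blind forecast of -3.0 kcal/mol for the reaction energy in electronic energy between the separate, relaxed molecules of the two sides at ωB97M-V/def2-TZVP//B3LYP-D3(BJ)/def2-SVP in the gas phase came out 4.2 kcal/mol too low.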